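`[H]/N=C(C=C)\[NH+:4]=[C-:9]/[CH3:6]`

At the saddle point the reacting atoms C9, C6 and H6 form a ring of three atoms. The reactant `[H]/N=C(C=C)\[NH+:4]=[C-:9]/[CH3:6]` carries a formal negative charge on C9 and a formal positive charge on its neighbour N4; the methyl carbon C6 is bonded to C9 and holds H6. In the product `[H]/N=C(/C=C)[NH:4][CH:9]=[CH2:6]` both formal charges are gone, and the former H6 stands on C9. Reading the two structures side by side gives the changes: C6-H6 breaks, C9-H6 forms, N4-C9 drops to a single bond, and C9-C6 rises to a double bond. The hydrogen thus moves from one carbon to the adjacent one, and the imine and vinyl groups on the other side of N4 keep their bonds as drawn.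

The saddle point and the minima on both sides of it were optimised at B3LYP-D3(BJ)/def2-SVP in the gas phase; the two other levels enter as single points on those structures. What is open is a matter of size. How high is the climb for this hydrogen shift? By how much does the number move when the level is exchanged while the structures stay as they are? And what does the step release, level by level?

For all energies below, the level is B3LYP-D3(BJ)/def2-SVP in the gas phase and the energies are given in electronic energy, unless something else is named; a barrier is counted from the minimum at the reactant end of the path. The shifts come before the barriers themselves. For the M06-2X level, going from B3LYP-D3(BJ)/def2-SVP to M06-2X/def2-TZVP//B3LYP-D3(BJ)/def2-SVP, in electronic energy in the gas phase, moves the barrier, counted from the minimum at the reactant end of the path, by 0.5 kcal/mol, which counts as about the same. For the ωB97M-V level, going from B3LYP-D3(BJ)/def2-SVP to ωB97M-V/def2-TZVP//B3LYP-D3(BJ)/def2-SVP, in electronic energy in the gas phase, raises the barrier, counted from the minimum at the reactant end of the path, by 1.3 kcal/mol.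

Next come the barriers, in the same order of levels: keeping the structures of the saddle point and of the minima on both sides as B3LYP-D3(BJ)/def2-SVP gave them, the barrier in electronic energy above the minimum at the reactant end of the path in the gas phase is 25.6 kcal/mol at B3LYP-D3(BJ)/def2-SVP, 26.1 kcal/mol at M06-2X/def2-TZVP and 26.9 kcal/mol at ωB97M-V/def2-TZVP.

The reaction energies are taken between the same minima. The geometry's own level yields a reaction energy in electronic energy between the minima at the two ends of the path at B3LYP-D3(BJ)/def2-SVP in the gas phase that comes to -40.9 kcal/mol. The first single point has a reaction energy in electronic energy between the minima at the two ends of the path at M06-2X/def2-TZVP//B3LYP-D3(BJ)/def2-SVP in the gas phase that comes to -39.8 kcal/mol. The second single point has a reaction energy in electronic energy between the minima at the two ends of the path at ωB97M-V/def2-TZVP//B3LYP-D3(BJ)/def2-SVP in the gas phase that comes to -37.7 kcal/mol.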